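Which groups sit on the reacting atoms in `Clc1ccc([C:2]#[N+:9][S-:8])cc1.CS[CH:1]=[CH2:3]>>CS[C@@H:1]1[C:2](c2ccc(Cl)cc2)=[N:9][S:8][CH2:3]1`? C2 carries a para-chlorophenyl ring and stands in a triple bond to N9. N9 carries the formal positive charge and is bonded to S8, a terminal sulfur with the formal negative charge. This three-atom chain is a nitrile sulfide. In the other partner, C1 carries a methylthio group and one hydrogen, and a double bond joins it to C3, a methylene end.

Which atoms join? The chain offers two ends, C2 and S8, and the double bond offers two carbons, C1 and C3. The product as drawn settles the pairing: C2 is bonded to C1, the carbon with the methylthio group, and S8 is bonded to C3, the methylene end.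

Which bonds change on the way there? Two bonds form, C2-C1 and S8-C3. C2-N9 drops to a double bond, and C1-C3 drops to a single bond. The nitrogen-sulfur link is present on both sides of the arrow. Every atom of the two reactants is found in the product.

What does the product look like? The product as drawn holds a five-membered ring. Going round it from C1, one passes C2, N9, S8 and C3, and returns to C1. C2 keeps its para-chlorophenyl ring. C1 keeps its methylthio group and its hydrogen, and it is a stereocentre, drawn in one configuration. C3 remains a methylene, now lying between C1 and S8. Neither N9 nor S8 bears a formal charge in the product.

No structure was relaxed in a solvent: each number there rests on single points at the gas-phase geometries and is set against the gas phase; energies are electronic, at B3LYP-D3(BJ)/def2-SVP, the barrier counted from the complex of the two partners; 0.5 kcal/mol or less counts as about the same.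

The calculation gives this step a barrier of 15.3 kcal/mol in the gas phase.

In the conductor-like model acetonitrile raises the barrier by 1.4 kcal/mol and toluene raises it by 0.7 kcal/mol.

In SMD acetonitrile raises the barrier by 1.5 kcal/mol and toluene raises it by 1.1 kcal/mol.

For each solvent the two continuum models, the conductor-like one and SMD, give barriers within 0.5 kcal/mol of each other.

Charges are IAO charges.

The labelled atoms are, as drawn, C2, N9 and S8 of the nitrile sulfide chain and C1 and C3 of the carbon-carbon double bond; at them the new bonds C2-C1 and S8-C3 form, C2-N9 drops to a double bond and C1-C3 drops to a single bond.

The labelled atoms bear about as much charge, whatever its sign, at the transition state as at the reactant end of the path.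

Of every 100 steps computed alike whose labelled atoms bear about as much charge, signs aside, at the transition state, acetonitrile in the conductor-like model lowers the barrier in 48, leaves it about the same in 35 and raises it in 17: this step is one of the 17 with the higher barrier; in SMD acetonitrile raises this step's barrier.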